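Which bonds change in this step, and how high is its barrier?

In `C[C:3]1=[C:9](C(F)F)[C:5](=[O:4])[C:8](=[O:2])[N:1]1C>>C/[C:3]([C:9](C(F)F)=[C:5]=[O:4])=[N:1]\C.[C-:8]#[O+:2]`, N1 carries a methyl group and sits in a five-membered ring between C3 and the carbonyl carbon C8, which bears O2. C8 is bonded to a second carbonyl carbon, C5, which bears O4. C5 is joined to C9, which carries a difluoromethyl group, and C9 is double-bonded to C3, which carries a methyl group.

The step drawn here, read from left to right, is a loss of carbon monoxide from a pyrrole-2,3-dione to an imidoylketene.

Two ring bonds break, N1-C8 and C8-C5, and the ring opens. C8 departs with O2 as carbon monoxide, `[C-:8]#[O+:2]`, and C8-O2 rises to a triple bond. What remains is the open chain `C/[N:1]=[C:3](\C)[C:9](=[C:5]=[O:4])C(F)F`. In it N1-C3 rises to a double bond, and N1 now bears C3 and its methyl group alone. C9-C3 drops to a single bond, C5-C9 rises to a double bond, and C5 now bears two double bonds, one to C9 and one to O4.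

Both barriers count from the reactant at its lowest located minimum, at B3LYP-D3(BJ)/def2-SVP in the gas phase, with geometries and harmonic frequencies of that level; in this class one molecule passes through the saddle point. At absolute zero the vibrations still hold energy, the zero-point energy; its change up to the saddle point corrects the electronic barrier. With zero-point energy the barrier of this step reads 46.0 kcal/mol, in electronic energy 49.3 kcal/mol: they differ by the correction, -3.3 kcal/mol. 220 of this class's steps give a median correction of -3.5 kcal/mol; their middle four fifths span -3.7 kcal/mol to -3.2 kcal/mol; the step told here lies inside that range. To estimate a further step of this class, take 3.5 kcal/mol off its electronic barrier and expect to be within 0.3 kcal/mol, as for at least four in five counted steps. Checked on this step itself: 45.8 kcal/mol from the rule, 46.0 kcal/mol from the calculation, a distance of 0.2 kcal/mol, inside the margin.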